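Which of the four paths open to `C=C/C=C/Br` and `C=CC(=O)N(C)C` has the lowest barrier, and how do their transition states differ?

The diene `Br/[CH:1]=[CH:5]/[CH:4]=[CH2:3]` carries bromine on C1 and ends in the methylene carbon C3. The dienophile `CN(C)C(=O)[CH:9]=[CH2:6]` carries the dimethylamide group on C9 and ends in the methylene carbon C6. Two pairings of these ends are possible. On the ortho paths C3-C6 and C1-C9 form, as in `Br/[CH:1]=[CH:5]/[CH:4]=[CH2:3].CN(C)C(=O)[CH:9]=[CH2:6]>>CN(C)C(=O)[C@@H:9]1[C@@H:1](Br)[CH:5]=[CH:4][CH2:3][CH2:6]1`. On the meta paths C3-C9 and C1-C6 form, as in `Br/[CH:1]=[CH:5]/[CH:4]=[CH2:3].CN(C)C(=O)[CH:9]=[CH2:6]>>CN(C)C(=O)[C@H:9]1[CH2:3][CH:4]=[CH:5][C@H:1](Br)[CH2:6]1`. In every path C4-C5 rises to a double bond, while C3-C4, C5-C1 and C6-C9 each drop to a single bond. Each pairing comes as an exo and an endo path, with different stereoisomers as products: `CN(C)C(=O)[C@H]1CCC=C[C@@H]1Br` from exo ortho, `CN(C)C(=O)[C@@H]1CCC=C[C@@H]1Br` from endo ortho, `CN(C)C(=O)[C@H]1CC=C[C@H](Br)C1` from exo meta and `CN(C)C(=O)[C@H]1CC=C[C@@H](Br)C1` from endo meta. In all four the reacting atoms form a ring of six atoms at the transition state, with the diene s-cis.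

Throughout, by bond order is meant the Wiberg bond order in the IAO basis, at B3LYP-D3(BJ)/def2-SVP. Three questions are open. How far have the new bonds come at each transition state? How high is each barrier? Do the pairing and the shape separate the paths?

Start with the exo ortho path. The optimised structure has C3-C6 at 2.07 Å and C1-C9 at 2.45 Å at the transition state of the exo ortho path. On average the two forming bonds stand at 36% of their change in bond order. Endo ortho comes next. Its computed geometry has C3-C6 at 2.06 Å and C1-C9 at 2.47 Å at the transition state of the endo ortho path. On average the two forming bonds stand at 37% of their change in bond order. Turn now to exo meta. The optimised structure shows C3-C9 at 2.38 Å and C1-C6 at 2.12 Å at the transition state of the exo meta path. On average the two forming bonds stand at 36% of their change in bond order. Endo meta remains. Its computed geometry has C3-C9 at 2.37 Å and C1-C6 at 2.14 Å at the transition state of the endo meta path. On average the two forming bonds stand at 35% of their change in bond order.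

Now the heights. Barriers are counted from the separated molecules; unless something else is named they are given in electronic energy, in the gas phase, at ωB97M-V/def2-TZVP//B3LYP-D3(BJ)/def2-SVP. The calculation gives a 14.2 kcal/mol barrier in electronic energy above the separated molecules at ωB97M-V/def2-TZVP//B3LYP-D3(BJ)/def2-SVP in the gas phase on the exo ortho path. Next stands a 15.4 kcal/mol barrier in electronic energy above the separated molecules at ωB97M-V/def2-TZVP//B3LYP-D3(BJ)/def2-SVP in the gas phase on the endo ortho path. Then comes a 15.9 kcal/mol barrier in electronic energy above the separated molecules at ωB97M-V/def2-TZVP//B3LYP-D3(BJ)/def2-SVP in the gas phase on the exo meta path. The fourth value is a 16.9 kcal/mol barrier in electronic energy above the separated molecules at ωB97M-V/def2-TZVP//B3LYP-D3(BJ)/def2-SVP in the gas phase on the endo meta path. The lowest barrier in electronic energy above the separated molecules at ωB97M-V/def2-TZVP//B3LYP-D3(BJ)/def2-SVP in the gas phase in the series is 14.2 kcal/mol, on the exo ortho path. The spread comes to a range of 2.7 kcal/mol between the lowest and the highest value of the barrier in electronic energy above the separated molecules at ωB97M-V/def2-TZVP//B3LYP-D3(BJ)/def2-SVP in the gas phase in the series.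

The ortho pair comes next. From the endo ortho path to the exo ortho path the barrier in electronic energy above the separated molecules at ωB97M-V/def2-TZVP//B3LYP-D3(BJ)/def2-SVP in the gas phase goes down by 1.2 kcal/mol, from 15.4 kcal/mol to 14.2 kcal/mol. In the calculation, the exo ortho path is favoured over the endo ortho path, of the paths computed. Across the two exo paths, from the exo ortho path to the exo meta path the barrier in electronic energy above the separated molecules at ωB97M-V/def2-TZVP//B3LYP-D3(BJ)/def2-SVP in the gas phase goes up by 1.7 kcal/mol, from 14.2 kcal/mol to 15.9 kcal/mol. Across the two endo paths, the barrier in electronic energy above the separated molecules at ωB97M-V/def2-TZVP//B3LYP-D3(BJ)/def2-SVP in the gas phase on the endo ortho path, 15.4 kcal/mol, is lower than that on the endo meta path, 16.9 kcal/mol.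

What separates the transition states? Which new bond has come further on the ortho paths? C3-C6 is further along than C1-C9 at the transition state of the exo ortho path, and C3-C6 is further along than C1-C9 at the transition state of the endo ortho path. On the meta paths the comparison is one of lengths. C1-C6 at the transition state of the exo meta path, 2.12 Å, is shorter than C3-C9, 2.38 Å, and C1-C6 at the transition state of the endo meta path, 2.14 Å, is shorter than C3-C9, 2.37 Å. How evenly do the two new bonds progress? In rising order of the synchronicity at the transition state: the endo ortho path, 0.73, and the exo ortho path, 0.75, about the same; the endo meta path, 0.85, and the exo meta path, 0.85, about the same. Where do the transition states stand on the path? The transition state is early in all four paths. Now the reaction energies. In rising order of the reaction energy in electronic energy between the separate, relaxed molecules of the two sides at ωB97M-V/def2-TZVP//B3LYP-D3(BJ)/def2-SVP in the gas phase: the exo meta path, -51.9 kcal/mol; the exo ortho path, -50.4 kcal/mol; the endo meta path, -49.3 kcal/mol, and the endo ortho path, -48.7 kcal/mol, about the same.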